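What could a forecaster see of this step, and what could it not? The drawn structures were in view, along with the bonds that change; no energy and no distance were. The reaction as drawn is `COC(=O)[c:8]1[n:3][n:7][cH:11][n:2][n:10]1.C[C:5]#[CH:4]>>COC(=O)[C@@:8]12[N:3]=[N:7][C@@H:11]([N:2]=[N:10]1)[CH:4]=[C:5]2C`. As drawn, from left to right, this step is a Diels-Alder reaction of an azine with an alkyne. Partner A is `COC(=O)[c:8]1[n:3][n:7][cH:11][n:2][n:10]1`, which bears N2, N3, N7, C8, N10 and C11, and partner B is `[CH:4]#[C:5]C`, which bears C4 and C5.

Partner A is a six-membered ring with four nitrogen atoms and two carbon atoms. C8 carries the ester group and C11 carries a hydrogen. N3 and N7 link them on one side, N2 and N10 on the other. In partner B, C5 carries the methyl group and C4 carries the hydrogen. Two bonds form, C8-C5 and C11-C4. In the product, N3-N7 and N10-N2 are drawn as double bonds, and so is C5-C4.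

The forecaster reasoned that the ring would be strongly short of electrons. It reasoned that the ester group would lower the empty orbital of the ring further. The forecaster expected partner B to donate into the ring. The forecaster thought that the methyl group would push electron density toward C4. It argued that the ester group and the methyl group would get in each other's way at C8-C5. The forecaster therefore expected C11-C4 to be the shorter of the two at the saddle point, and it assigned a length to each bond. The forecaster judged that the ester group would help the barrier. It thought that partner B would be only a weak donor, and it judged, mistakenly, that this orientation would be a poor electronic match: in the usual picture, joining the electron-rich C4 to C11, across the ring from the ester group, is the matched pairing. The forecaster judged that the transition state would be central, with the ring still largely intact.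

What has to be known first is whether a single saddle point connects the two sides. The calculation locates one with a single imaginary frequency of 471i cm-1. What moves in that mode? C8-C5 makes up 30% of the stretching of the two forming bonds in the imaginary mode, and C11-C4 makes up 70% of the stretching of the two forming bonds in the imaginary mode. Along the path the bonds change in one stage.

Then the distances. The optimised structure has a C8-C5 distance of 2.41 Å at the transition state. The forecast of 2.45 Å for C8-C5 was 0.04 Å too long, which counts as a hit. On the other forming bond, the same structure has a C11-C4 distance of 2.04 Å. The forecast of 2.15 Å for C11-C4 was 0.11 Å too long, which counts as a hit. For scale, the path ends with a C8-C5 distance of 1.50 Å at the product end of the path and a C11-C4 distance of 1.49 Å.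

A distance alone leaves open how much bonding exists. By bond order is meant the Wiberg bond order in the IAO basis, by charge the IAO charge, at B3LYP-D3(BJ)/def2-SVP. How far have the bonds come? The saddle point has C8-C5 with a bond order of 0.23 at the transition state and C11-C4 with a bond order of 0.39. C8-C5 stands at 23% of its change in bond order, and C11-C4 stands at 38% of its change in bond order. The two forming bonds have made 30% of their change in bond order on average. Along the path C11-C4 changes before C8-C5. What of the ring and partner B? The calculation has N10-N2 with a bond order of 1.59 at the transition state and N3-N7 with a bond order of 1.60, beside C5-C4 with a bond order of 2.46. The blind forecast that the transition state would be central does not hold: this is an early transition state.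

That leaves the energies. The setting, unless another is named: electronic energy, ωB97M-V/def2-TZVP//B3LYP-D3(BJ)/def2-SVP, the gas phase, with a barrier measured from the separated molecules. The step as a whole comes with a reaction energy that comes to -41.9 kcal/mol between the separate, relaxed molecules of the two sides, in electronic energy at ωB97M-V/def2-TZVP//B3LYP-D3(BJ)/def2-SVP in the gas phase. What does it cost to bend the partners into shape, and what comes back from their contact? The 18.1 kcal/mol of electronic energy to distort partner A, the 11.1 kcal/mol of electronic energy to distort partner B and the electronic interaction energy of -19.3 kcal/mol between them add up to the barrier of 9.9 kcal/mol in electronic energy above the separated molecules at B3LYP-D3(BJ)/def2-SVP in the gas phase. How much does the height depend on the method? Level after level on the same structures (the saddle point and the minima on both sides, from B3LYP-D3(BJ)/def2-SVP), the barrier in electronic energy above the separated molecules in the gas phase reads 9.9 kcal/mol at B3LYP-D3(BJ)/def2-SVP, 13.0 kcal/mol at M06-2X/6-311+G(d,p), 7.2 kcal/mol at PBE0-D3(BJ)/def2-SVP, 14.0 kcal/mol at ωB97X-D/def2-SVP and 15.1 kcal/mol at ωB97M-V/def2-TZVP. The blind forecast of 22.0 kcal/mol for the barrier in electronic energy above the separated molecules at ωB97M-V/def2-TZVP//B3LYP-D3(BJ)/def2-SVP in the gas phase was 6.9 kcal/mol too high.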